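Here is the step as drawn: `c1ccc([S@:4]([S:2][CH3:6])=[O:7])nc1>>[CH2:6]=[S:2].c1ccc([S:4][OH:7])nc1`. What sits at the reacting atoms on the left, in `[CH3:6][S:2][S@:4](=[O:7])c1ccccn1`? You see S4 as a stereocentre carrying three groups: a pyridine ring, attached through the ring carbon next to the ring nitrogen; O7, doubly bonded; and S2. S2 has one further neighbour, the methyl carbon C6, and H6 is one of the three hydrogens on C6. The step drawn here, read from left to right, is a syn elimination of a thiosulfinate over five centres, giving a thiocarbonyl compound and a sulfenic acid. Which are the five centres? They are H6, C6, S2, S4 and O7. Which bonds change? H6-C6 breaks and H6-O7 forms, carrying the hydrogen from carbon to oxygen. S2-S4 breaks, and that parts the reactant into two molecules. C6-S2 rises to a double bond, and S4-O7 drops to a single bond. What is new on the right? In the thiocarbonyl compound `[CH2:6]=[S:2]`, C6 now bears two hydrogens and S2 has C6 as its sole neighbour. In the sulfenic acid `[OH:7][S:4]c1ccccn1`, S4 bears the pyridine ring and O7, and O7 now bears the former H6. Gas phase, electronic energies, barriers from the reactant at its lowest located minimum; the geometries come from B3LYP-D3(BJ)/def2-SVP. This step's barrier is 26.0 kcal/mol at M06-2X/def2-TZVP and 28.0 kcal/mol at ωB97M-V/def2-TZVP: it moves by +2.0 kcal/mol. The median move among 96 steps of its class computed alike is +2.1 kcal/mol; eight of ten moves range from +1.8 kcal/mol to +2.2 kcal/mol: this step lies inside that span. For a next step computed alike, put the ωB97M-V/def2-TZVP barrier at the M06-2X/def2-TZVP barrier plus the class's median, allowance 0.3 kcal/mol: for eight of ten or more of the counted steps the allowance was enough. Taken as it is, this step's barrier at M06-2X/def2-TZVP misses the one at ωB97M-V/def2-TZVP by 2.0 kcal/mol; with the median added the sum reads 28.1 kcal/mol and misses by 0.1 kcal/mol: within the allowance. This step is one of the 96 steps counted.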